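`C[S:6]CC1CC1.C[CH:7](C)[Cl:9]`

Question: what happens, bond by bond and in energy, when the sulfide and the alkyl chloride below react?

Sulfur S6 carries a methyl group and a cyclopropylmethyl group. The cyclopropylmethyl group holds a ring of three carbon atoms. C7 carries two methyl groups, one hydrogen and Cl9. As drawn, the reaction is `C[S:6]CC1CC1.C[CH:7](C)[Cl:9]>>C[S@+:6](CC1CC1)[CH:7](C)C.[Cl-:9]`. The step drawn here, read from left to right, is a bimolecular alkylation of a sulfide by an alkyl halide to a sulfonium salt. On the way from left to right, S6-C7 forms and C7-Cl9 breaks. On the right, S6 bears a positive formal charge and Cl9 stands alone as chloride.

From these structures one would expect S6 to attack C7 from the side opposite Cl9 as chloride departs. The forecaster reasoned that the two methyl groups on C7 would hinder sulfur and raise the barrier relative to a primary carbon. A soft, polarizable sulfide should suit a carbon-chlorine bond, and chloride should be only a competent leaving group. The forecaster thought that neutral partners giving separated ions would place the product side above the complex, so the transition state should be late. The polar medium was expected to ease the departure of chloride, and the bond to neutral sulfur should gain little until late. The forecaster concluded that cleavage of C7-Cl9 should run ahead of formation of S6-C7. It also expected a single concerted stage with no intermediate.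

Now the calculation. Unless something else is named, an energy here is an electronic energy at B3LYP-D3(BJ)/ma-def2-SVP (with p functions on hydrogen) in a conductor-like polarizable continuum model of acetonitrile, and a barrier is counted from the complex of the two partners; the geometries were optimised in that medium too. The bond orders are of Wiberg's kind, in the IAO basis.

The atoms to watch are S6, C7 and Cl9: 2% into the stretch of the path in which the bonds change, the electronic energy at B3LYP-D3(BJ)/ma-def2-SVP (with p functions on hydrogen) in a conductor-like polarizable continuum model of acetonitrile stands at 6.6 kcal/mol above the complex of the two partners; S6-C7 is 3.12 Å long (bond order 0.02), C7-Cl9 is 2.02 Å long (0.81).

Where does the transition state lie? The transition state comes at 46% of the stretch of the path in which the bonds change. The blind forecast that the transition state would be late does not hold: the two forming and breaking bonds have made 47% of their change in bond order at the transition state, on average: by that measure (under 40% early, over 60% late) it is central; where it lies on the way, in per cent of the stretch, is another measure.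

Do the bonds change together or one after the other? The blind forecast that C7-Cl9 would change before S6-C7 along the path holds: along the path C7-Cl9 changes before S6-C7. C7-Cl9 is half changed at 36% of the stretch of the path in which the bonds change, and S6-C7 is half changed at 60% of that stretch. The form of the profile: the blind forecast that the path would run in one stage holds: along the path the bonds change in one stage.

How high is the climb? The calculation gives a 26.7 kcal/mol barrier in electronic energy above the complex of the two partners at ωB97M-V/def2-TZVP//B3LYP-D3(BJ)/ma-def2-SVP (with p functions on hydrogen) in a conductor-like polarizable continuum model of acetonitrile. The path itself shows a 17.8 kcal/mol barrier in electronic energy above the complex of the two partners at B3LYP-D3(BJ)/ma-def2-SVP (with p functions on hydrogen) in a conductor-like polarizable continuum model of acetonitrile. The blind forecast of 27.0 kcal/mol for the barrier in electronic energy above the complex of the two partners at B3LYP-D3(BJ)/ma-def2-SVP (with p functions on hydrogen) in a conductor-like polarizable continuum model of acetonitrile came out 9.2 kcal/mol too high.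

C7-Cl9 is the bond to look at next: 75% into the stretch of the path in which the bonds change, the electronic energy at B3LYP-D3(BJ)/ma-def2-SVP (with p functions on hydrogen) in a conductor-like polarizable continuum model of acetonitrile stands at 11.9 kcal/mol above the complex of the two partners; S6-C7 is 2.34 Å long (bond order 0.63), C7-Cl9 is 2.86 Å long (0.08). The point at 75% of that stretch is not the path's end: its energy stands 19.3 kcal/mol above the minimum at the product end of the path. The calculation finds a -7.4 kcal/mol reaction energy in electronic energy between the minima at the two ends of the path at B3LYP-D3(BJ)/ma-def2-SVP (with p functions on hydrogen) in a conductor-like polarizable continuum model of acetonitrile. At this level and between these minima, the blind forecast that the product side would lie above the complex does not hold.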